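Let us put the drawing on the board and take our time reading it. The step as drawn is `COC(=O)[C:4](C(C)=O)=[N+:2]=[N-:1].c1cc([C:9]#[CH:7])ccn1>>COC(=O)[C@@:4]1(C(C)=O)[N:2]=[N:1][CH:7]=[C:9]1c1ccncc1`. On the left, C4 is the diazo carbon: it carries a methyl ester group and an acetyl group, and it is bonded to N2, with N1 at the end of the chain. In the partner, the triple bond joins C9, which carries the pyridine ring, to C7, which carries a hydrogen. So the carbon with the two carbonyl groups and the carbon with the ring are the pair that the drawing joins.

The step drawn here, read from left to right, is a 1,3-dipolar cycloaddition of a diazo compound to an alkyne.

We want one convention for talking about the bonds: by bond order is meant the Wiberg bond order in the IAO basis, by charge the IAO charge.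

Now the drawing again. Two bonds form, C4-C9 and N1-C7, and they close a ring of five atoms: C4, N2, N1, C7 and C9. C4-N2 drops to a single bond. C9-C7 is drawn triple on the left and double on the right. On the right, C4 has four neighbours: the ester carbon, the acetyl carbon, N2 and C9. C7 keeps its hydrogen and C9 keeps the pyridine ring. On the left, N2 bears a formal positive charge and N1 a formal negative one, and the right side of the drawing bears no formal charges.

Next we need a convention for the energies: energies are given in electronic energy at B3LYP-D3(BJ)/def2-SVP in the gas phase and a barrier is counted from the complex of the two partners, unless something else is named. Along the path the bonds change in one stage.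

The two distances to watch are C4 to C9 and N1 to C7. At 2% of the stretch of the path in which the bonds change, the electronic energy at B3LYP-D3(BJ)/def2-SVP in the gas phase is 14.2 kcal/mol above the complex of the two partners, with C4-C9 at 2.69 Å (bond order 0.04), N1-C7 at 2.42 Å (0.08).

How high is the transition state? The calculation finds a 24.8 kcal/mol barrier at B3LYP-D3(BJ)/def2-SVP in the gas phase, in electronic energy, above the complex of the two partners. Beside it stands a 28.8 kcal/mol barrier at ωB97M-V/def2-TZVP//B3LYP-D3(BJ)/def2-SVP in the gas phase, in electronic energy, above the complex of the two partners.

Where on the stretch does the transition state lie? 36% of the stretch of the path in which the bonds change lies before the transition state.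

And what stands at that point between C4 and C9, and between N1 and C7? At 36% of the stretch of the path in which the bonds change, the electronic energy at B3LYP-D3(BJ)/def2-SVP in the gas phase is 24.8 kcal/mol above the complex of the two partners, with C4-C9 at 2.35 Å (bond order 0.25), N1-C7 at 2.01 Å (0.42).

How do we classify the transition state? Early or late is judged here by the bond orders: on average the two forming bonds have come 31% of their way at the transition state (early under 40%, late over 60%), which makes it early; the place on the way, in per cent of the stretch, is a second measure.

On the other side of the transition state we look again at C4-C9 and N1-C7. At 76% of the stretch of the path in which the bonds change, the electronic energy at B3LYP-D3(BJ)/def2-SVP in the gas phase is 1.1 kcal/mol below the complex of the two partners, with C4-C9 at 1.89 Å (bond order 0.72), N1-C7 at 1.56 Å (0.97).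

The point at 76% of that stretch is not the path's end: its energy stands 32.5 kcal/mol above the minimum at the product end of the path. The step comes out with a reaction energy of -33.6 kcal/mol at B3LYP-D3(BJ)/def2-SVP in the gas phase, in electronic energy, between the minima at the two ends of the path.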